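I look at the reacting atoms in `C[Si](C)(C)[CH:8]=[N+:2]=[N-:5].c1coc([C:9]#[CH:7])n1>>C[Si](C)(C)[C@@H:8]1[N:2]=[N:5][CH:7]=[C:9]1c1ncco1`. C8 carries a trimethylsilyl group and one hydrogen. C8 is bonded to N2, and N5 is the terminal nitrogen. In the other molecule, C9 carries the oxazole ring and C7 is the terminal carbon with its hydrogen. Two bonds must form: C8-C9 and N5-C7. That closes a ring of five atoms: C8, N2, N5, C7 and C9. C8-N2 drops to a single bond, and C7-C9 drops from a triple to a double bond.

As drawn, from left to right, this step is a 1,3-dipolar cycloaddition of a diazo compound to an alkyne.

What about the height of the barrier? The forecaster reasoned that the oxazole ring would act as an electron acceptor and lower the alkyne's empty orbital. It reasoned that the silyl group would raise the filled orbital of the diazo compound. The forecaster judged that the alkyne would be a poorer partner than a strongly activated alkene. The forecaster expected some cost from bringing the silyl group next to the oxazole ring.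

What about the energy of the whole step? The forecaster reasoned that two pi bonds would be traded for two sigma bonds. It thought the diazo compound would enter as a high-energy dipole. The forecaster expected the conjugated product ring to help the step release energy.

I need a number now. The setting, unless another is named: electronic energy, ωB97M-V/def2-TZVP//B3LYP-D3(BJ)/def2-SVP, the gas phase, with a barrier measured from the separated molecules.

The calculation gives a barrier of 13.2 kcal/mol above the separated molecules, in electronic energy at ωB97M-V/def2-TZVP//B3LYP-D3(BJ)/def2-SVP in the gas phase. On the barrier: the blind forecast of 15.0 kcal/mol for the barrier in electronic energy above the separated molecules at ωB97M-V/def2-TZVP//B3LYP-D3(BJ)/def2-SVP in the gas phase proved 1.8 kcal/mol too high, which counts as a hit.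

That is one number for this saddle point, and I go on to the next kind of energy. Adding zero-point energy, I reach a barrier of 14.2 kcal/mol above the separated molecules, in electronic energy with zero-point energy at ωB97M-V/def2-TZVP//B3LYP-D3(BJ)/def2-SVP in the gas phase. With enthalpy I have a barrier of 13.8 kcal/mol above the separated molecules, in enthalpy at ωB97M-V/def2-TZVP//B3LYP-D3(BJ)/def2-SVP in the gas phase.

The free energy of activation is the gap in free energy between the saddle point and the starting molecules, the quantity that enters a rate. The harmonic treatment brings a barrier of 27.4 kcal/mol above the separated molecules, in free energy (harmonic, 1 atm) at ωB97M-V/def2-TZVP//B3LYP-D3(BJ)/def2-SVP in the gas phase. Changing the treatment of the low modes, I get a barrier of 28.2 kcal/mol above the separated molecules, in free energy (low modes after Grimme, 1 atm) at ωB97M-V/def2-TZVP//B3LYP-D3(BJ)/def2-SVP in the gas phase. The change of standard state brings a barrier of 25.5 kcal/mol above the separated molecules, in free energy (harmonic, 1 M) at ωB97M-V/def2-TZVP//B3LYP-D3(BJ)/def2-SVP in the gas phase. Making both changes, I arrive at a barrier of 26.3 kcal/mol above the separated molecules, in free energy (low modes after Grimme, 1 M) at ωB97M-V/def2-TZVP//B3LYP-D3(BJ)/def2-SVP in the gas phase.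

I keep the geometries and change only the level. On the geometries optimised at B3LYP-D3(BJ)/def2-SVP, the saddle point's and those of the minima on both sides, the barrier in electronic energy above the separated molecules in the gas phase comes to 9.1 kcal/mol at B3LYP-D3(BJ)/def2-SVP, 18.3 kcal/mol at B3LYP/6-31G(d), 11.1 kcal/mol at M06-2X/6-31G(d), 12.2 kcal/mol at ωB97X-D/def2-SVP and 13.2 kcal/mol at ωB97M-V/def2-TZVP.

Now I take the shifts one at a time. To begin, going from B3LYP-D3(BJ)/def2-SVP to B3LYP/6-31G(d)//B3LYP-D3(BJ)/def2-SVP, in electronic energy in the gas phase, raises the barrier, counted from the separated molecules, by 9.2 kcal/mol. Next, going from B3LYP-D3(BJ)/def2-SVP to M06-2X/6-31G(d)//B3LYP-D3(BJ)/def2-SVP, in electronic energy in the gas phase, raises the barrier, counted from the separated molecules, by 2.0 kcal/mol. The third shift completes the set: going from B3LYP-D3(BJ)/def2-SVP to ωB97X-D/def2-SVP//B3LYP-D3(BJ)/def2-SVP, in electronic energy in the gas phase, raises the barrier, counted from the separated molecules, by 3.1 kcal/mol.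

Solvent comes last. I start with this one: going from the gas phase to a conductor-like polarizable continuum model of acetonitrile at B3LYP-D3(BJ)/def2-SVP, in electronic energy, raises the barrier, counted from the separated molecules, by 1.2 kcal/mol. Then going from the gas phase to the SMD (solvation model based on density) continuum model of acetonitrile at B3LYP-D3(BJ)/def2-SVP, in electronic energy, moves the barrier, counted from the separated molecules, by 0.3 kcal/mol: the two values count as about the same. For the other medium, going from the gas phase to a conductor-like polarizable continuum model of toluene at B3LYP-D3(BJ)/def2-SVP, in electronic energy, moves the barrier, counted from the separated molecules, by 0.7 kcal/mol: the two values count as about the same. Finally, going from the gas phase to the SMD (solvation model based on density) continuum model of toluene at B3LYP-D3(BJ)/def2-SVP, in electronic energy, moves the barrier, counted from the separated molecules, by 0.3 kcal/mol: the two values count as about the same.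

Where does the step lead? The path ends at a -53.6 kcal/mol reaction energy between the minima at the two ends of the path, in electronic energy at B3LYP-D3(BJ)/def2-SVP in the gas phase. I also find a -56.9 kcal/mol reaction energy between the minima at the two ends of the path, in electronic energy at ωB97M-V/def2-TZVP//B3LYP-D3(BJ)/def2-SVP in the gas phase. I close with a -62.7 kcal/mol reaction energy between the separate, relaxed molecules of the two sides, in electronic energy at ωB97M-V/def2-TZVP//B3LYP-D3(BJ)/def2-SVP in the gas phase. The blind forecast of -42.0 kcal/mol for the reaction energy in electronic energy between the separate, relaxed molecules of the two sides at ωB97M-V/def2-TZVP//B3LYP-D3(BJ)/def2-SVP in the gas phase proved 20.7 kcal/mol too high.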